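`CC(C)[C:2]#[N+:5][O-:9].C/[CH:1]=[CH:4]/C>>CC(C)[C:2]1=[N:5][O:9][C@H:4](C)[C@H:1]1C`

`CC(C)[C:2]#[N+:5][O-:9].C/[CH:4]=[CH:1]/Br>>CC(C)[C:2]1=[N:5][O:9][C@@H:4](C)[C@@H:1]1Br`

As drawn, from left to right, either reaction is a 1,3-dipolar cycloaddition of a nitrile oxide to an alkene.

Common to both reactions is the nitrile oxide `CC(C)[C:2]#[N+:5][O-:9]`. It carries an isopropyl group on C2; C2 is triply bonded to N5, and N5, with a formal positive charge, is bonded to O9, with a formal negative charge. Each alkene also has a methyl group on C4 and a C1-C4 double bond, drawn trans. In the methyl member the alkene is a butene, and in the bromo member a bromopropene. Two bonds form in each reaction, C2-C1 and O9-C4, joining the two ends of the nitrile oxide to the two alkene carbons. No bond breaks as drawn: C1-C4 drops to a single bond, and C2-N5 drops to a double bond. The one group that is changed stands on C1: a methyl group in the methyl member, a bromine atom in the bromo member. It sits directly on a reacting atom, the alkene carbon that takes on the new bond to C2. Each product is a five-membered ring of C2, N5, O9, C4 and C1, with the isopropyl group on C2, a methyl group on C4 and the changed group on C1. C4 and C1 are drawn as stereocentres.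

Every barrier below is an electronic energy in the gas phase; each structure is the one optimised at B3LYP-D3(BJ)/def2-SVP, whatever the level of its energy; at 1.0 kcal/mol or less a gap counts as too close to call; both members' barriers are counted from the separated molecules.

For the methyl member the barrier at M06-2X/def2-TZVP is 17.7 kcal/mol, for the bromo member it is 16.6 kcal/mol: the two lie 1.1 kcal/mol apart, and the bromo member has the lower barrier.

At ωB97M-V/def2-TZVP one finds a barrier of 14.6 kcal/mol for the methyl member and of 13.3 kcal/mol for the bromo member: the bromo member has the lower barrier, by 1.3 kcal/mol.

Going from M06-2X/def2-TZVP to ωB97M-V/def2-TZVP, the barrier of the methyl member moves by -3.1 kcal/mol, that of the bromo member by -3.3 kcal/mol: the gap (the bromo member's barrier less the methyl member's) goes from -1.1 kcal/mol to -1.3 kcal/mol and so moves by 0.2 kcal/mol.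

For the 865 pairs counted in this class, which 961 reactions make up, by size, the median move is 3.1 kcal/mol for a barrier and 0.2 kcal/mol for a gap, and eight gaps of ten move by 0.6 kcal/mol or less; the order that is called at M06-2X/def2-TZVP, in 479 pairs, stands at ωB97M-V/def2-TZVP in 462, is turned round in none and is too close to call in 17; this pair is among those counted.

If a further pair of this class is in question, the estimate of the gap at ωB97M-V/def2-TZVP is the gap at M06-2X/def2-TZVP, to within 0.6 kcal/mol in eight cases of ten; the barriers themselves move at least twice as far: 3.1 kcal/mol in the median against 0.2 kcal/mol; none of these numbers says how accurate either level is.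

Worked on this pair: a move of 0.2 kcal/mol, within the allowance of 0.6 kcal/mol; the bromo member has the lower barrier at M06-2X/def2-TZVP and at ωB97M-V/def2-TZVP alike: the order holds.

How often such an estimate holds was counted on some computed cases of the class; for further cases it may hold less often.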